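How high is the barrier of this step at a copper centre? The answer begins with the drawing: `[CuH:3]<-1(<-[C:4]2N(C)C(=C(C)N2C)C)<-[CH:1]([C@@H]2[C@@H](c3ccc(cc3)OC)NC(=O)O2)=[CH2:5]1>>[Cu:3](<-[C:4]1N(C)C(C)=C(N1C)C)[C@@H:1]([CH3:5])[C@H]1OC(N[C@@H]1c1ccc(cc1)OC)=O`. What happens here is the shift of a hydride from copper to the end carbon of a bound alkene. At the start Cu3 holds the hydride H3, the carbene carbon C4 and, side-on, the alkene C1-C5. The ligands of Cu3 at the start include a tetramethyl imidazolylidene carbene, and C4 sits between its ring nitrogens. The alkene is a terminal vinyl group, with C5 as its end carbon. C1 carries a cyclic carbamate ring, attached through the ring carbon that bears the ring oxygen, while the ring carbon bonded to the ring nitrogen carries a para-methoxyphenyl group. At the end of the step Cu3 is bonded to C1 and C4, C5 has become a methyl group, and C1 is a new stereocentre. In the drawing C5-H3 forms, and Cu3-H3 and Cu3-C5 break.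

The drawing leaves some questions open. Which end of the alkene takes the hydride? The drawing set the direction of addition, the calculation did not find it, and the direction with Cu3 on C5 is not covered here. Does another group of the molecule compete for the hydride? Whether the hydride would take another group of the molecule first was not examined. What spin state does the complex have? The complex was computed as a singlet throughout.

A neural network potential named OrbMol v2 provided the structures and energies; OrbMol v2 was fitted to ωB97M-V/def2-TZVPD, and a small network trained at that level on like steps corrected both geometries and energies. The hydrogen in transit comes first in the reading of the geometry. Before the step Cu3-H3 is 1.56 Å, at the transition state 1.58 Å. At the transition state C5-H3 is 1.63 Å, after the step 1.09 Å. The attention then turns to the carbon framework and its hold on the metal. Before the step Cu3-C5 is 2.00 Å, at the transition state 2.00 Å, after the step 2.88 Å. C1-C5 reads 1.44 Å at the saddle point, against 1.39 Å before the step and 1.53 Å after the step. After the step Cu3-C1 is 1.96 Å. Cu3-C4 moves from 1.92 Å at the transition state to 1.93 Å after the step.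

The zero is the starting form, with gas-phase electronic energy. The path from the starting form runs through a saddle point 12.0 kcal/mol above the start. The barrier comes from a single starting conformer. The step ends 23.0 kcal/mol below its start. Electronic energies include no zero-point energy, while a hydrogen moves in this step. The remaining steps of the cycle were left out.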